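In `[CH2:7]=[O+:3][O-:1].N#Cc1cccc(C[OH:4])c1>>N#Cc1cccc(C[O:4][CH2:7][O:3][OH:1])c1`, the reacting carbon C7 of the carbonyl oxide `[CH2:7]=[O+:3][O-:1]` bears two hydrogens and the oxygen O3, and the reacting oxygen O4 of the alcohol `N#Cc1cccc(C[OH:4])c1` stands between H4 and a methylene group on a benzene ring. As drawn, from left to right, this step is an addition of the O-H bond of a single water or alcohol molecule across a carbonyl oxide, computed in the gas phase. The carbonyl oxide is a chain of three atoms: C7 is doubly bonded to O3, which carries a formal positive charge, and O3 is singly bonded to O1, which carries a formal negative charge. The ring of the alcohol has six members, with the cyano group meta to the methylene group that holds O4. The product `N#Cc1cccc(C[O:4][CH2:7][O:3][OH:1])c1` is one neutral molecule, a hydroperoxide that joins the two reactants. Two bonds are new on this side: C7-O4 forms, tying the alcohol oxygen to the carbon of the carbonyl oxide, and O1-H4 forms at the terminal oxygen. O4-H4 breaks, and H4 passes from O4 to O1. C7-O3 drops to a single bond, and the drawn product carries neither formal charge. C7 now bears the two oxygens O3 and O4 as well as its two hydrogens, and O1 closes the chain with H4 as its partner. A reaction energy is the difference between the separate, relaxed molecules of the two sides; one set of geometries, optimised at B3LYP-D3(BJ)/def2-SVP, serves both levels; electronic energies in the gas phase are used throughout. From M06-2X/def2-TZVP to ωB97M-V/def2-TZVP this step's reaction energy goes from -56.5 kcal/mol to -54.8 kcal/mol: a shift of +1.7 kcal/mol. For this class (95 counted steps), the median shift is +1.6 kcal/mol and eight of ten fall between +0.5 kcal/mol and +2.2 kcal/mol; this step is among those counted and lies inside that span. Given a further step of the class, the class's rule gives that step's reaction energy at ωB97M-V/def2-TZVP as the one at M06-2X/def2-TZVP plus 1.6 kcal/mol, usually to within 1.1 kcal/mol, that span's farthest reach from its median; such a margin covers the move from one level to the other and says nothing of the error left at the second. Applied to this step, the rule turns -56.5 kcal/mol into -54.9 kcal/mol (plus 1.6 kcal/mol); the value computed at ωB97M-V/def2-TZVP is -54.8 kcal/mol, 0.1 kcal/mol away, inside the margin.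

How often such an estimate holds was counted on some computed cases of the class; for further cases it may hold less often.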